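`FC(F)(F)[C:9]#[N+:2][O-:1].COC(=O)[C:6](CO)=[CH2:5]`

Student: When someone quotes a barrier for this cycloaddition, how far does the number depend on the level at which it was obtained?

Tutor: Start with the ring of atoms in which the bonds change. At the saddle point the reacting atoms O1, N2, C9, C6 and C5 form a ring of five atoms, with the ester carbonyl group s-trans to the C6-C5 double bond. Three of them come from `[O-:1][N+:2]#[C:9]C(F)(F)F`, where C9 carries the trifluoromethyl group and is drawn with a triple bond to N2, which bears the positive formal charge next to the negative O1. The other two come from `[CH2:5]=[C:6](CO)C(=O)OC`, whose double bond joins the methylene end C5 to C6, the carbon that holds both the ester group and the hydroxymethyl group. Written out with labels, the step is `FC(F)(F)[C:9]#[N+:2][O-:1].COC(=O)[C:6](CO)=[CH2:5]>>COC(=O)[C@@:6]1(CO)[C:9](C(F)(F)F)=[N:2][O:1][CH2:5]1`. C9-C6 forms and O1-C5 forms. C9-N2 drops to a double bond, and C6-C5 drops to a single bond. The product `COC(=O)[C@:6]1(CO)[CH2:5][O:1][N:2]=[C:9]1C(F)(F)F` is a five-membered heterocycle in which C6 has four different neighbours.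

The structures give the connectivity. What they leave open is how high the saddle point stands, what the ring closure gives back, and what each level makes of both. A convention is needed for that: energies are given in electronic energy at B3LYP-D3(BJ)/def2-SVP in the gas phase, unless something else is named, and a barrier is counted from the separated molecules. All geometries, the saddle point and the minima on both sides, were optimised at B3LYP-D3(BJ)/def2-SVP; each other level is a single point on those geometries.

At the geometry's own level the calculation finds a barrier in electronic energy above the separated molecules at B3LYP-D3(BJ)/def2-SVP in the gas phase that comes to 5.8 kcal/mol. The ring closure comes with a reaction energy in electronic energy between the separate, relaxed molecules of the two sides at B3LYP-D3(BJ)/def2-SVP in the gas phase that comes to -48.6 kcal/mol.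

What does the dispersion term contribute here? Leaving it out gives a barrier in electronic energy above the separated molecules at B3LYP/def2-SVP//B3LYP-D3(BJ)/def2-SVP in the gas phase that comes to 14.1 kcal/mol. Stated as a difference, at B3LYP-D3(BJ)/def2-SVP, in electronic energy, the D3(BJ) dispersion term lowers the barrier, counted from the separated molecules, by 8.3 kcal/mol.

Next, the other small basis set, again with the dispersion term left out. This single point yields a barrier in electronic energy above the separated molecules at B3LYP/6-31G(d)//B3LYP-D3(BJ)/def2-SVP in the gas phase that comes to 12.3 kcal/mol. Against the home level, going from B3LYP-D3(BJ)/def2-SVP to B3LYP/6-31G(d)//B3LYP-D3(BJ)/def2-SVP, in electronic energy in the gas phase, raises the barrier, counted from the separated molecules, by 6.5 kcal/mol.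

Now the dispersion term is kept and the basis set is changed. The result is a barrier in electronic energy above the separated molecules at B3LYP-D3(BJ)/def2-TZVP//B3LYP-D3(BJ)/def2-SVP in the gas phase that comes to 10.2 kcal/mol. For this change, going from B3LYP-D3(BJ)/def2-SVP to B3LYP-D3(BJ)/def2-TZVP//B3LYP-D3(BJ)/def2-SVP, in electronic energy in the gas phase, raises the barrier, counted from the separated molecules, by 4.3 kcal/mol. The reaction energy belonging to it is a reaction energy in electronic energy between the separate, relaxed molecules of the two sides at B3LYP-D3(BJ)/def2-TZVP//B3LYP-D3(BJ)/def2-SVP in the gas phase that comes to -41.5 kcal/mol.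

Two other functionals remain. As for the one paired with the home basis set, going from B3LYP-D3(BJ)/def2-SVP to PBE0-D3(BJ)/def2-SVP//B3LYP-D3(BJ)/def2-SVP, in electronic energy in the gas phase, moves the barrier, counted from the separated molecules, by 0.8 kcal/mol, which counts as about the same. As for the other, going from B3LYP-D3(BJ)/def2-SVP to M06-2X/def2-TZVP//B3LYP-D3(BJ)/def2-SVP, in electronic energy in the gas phase, raises the barrier, counted from the separated molecules, by 8.5 kcal/mol. Its value for the ring closure is a reaction energy in electronic energy between the separate, relaxed molecules of the two sides at M06-2X/def2-TZVP//B3LYP-D3(BJ)/def2-SVP in the gas phase that comes to -50.8 kcal/mol.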